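In `CO[c:6]1[cH:9][cH:5]o[cH:2]1.Clc1ccc(C[CH:8]=[O:3])cc1>>CO[C:6]1=[CH:9][C@H:5]2O[C@@H:2]1[C@@H:8](Cc1ccc(Cl)cc1)[O:3]2`, C6 of the furan ring carries the methoxy group, and C2 and C9 are its two ring neighbours. C2 and C5 are the ring carbons bonded to the ring oxygen, and each carries one hydrogen. Neither of them carries the methoxy group. On the other partner, C8 is the aldehyde carbon, double-bonded to O3, and it carries one hydrogen and a methylene group that links it to the chlorine-bearing benzene ring.

Which bonds does the product demand? Two bonds form: C2-C8 joins two carbons, and C5-O3 joins a furan carbon to the aldehyde oxygen. C6-C9 rises to a double bond, and the methoxy group stays on C6. C2-C6 drops to a single bond, as does C9-C5, and C8-O3 drops to a single bond as well. In the product, C2 and C5 are linked by three bridges: the ring oxygen, the pair C6 and C9, and the pair C8 and O3. No atom is lost, and the product holds every atom of both partners.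

The step drawn here, read from left to right, is a hetero-Diels-Alder reaction of a diene with a heterodienophile. At the saddle point the reacting atoms form a ring of six atoms, and its shape is endo.

At which level does the path have its geometry? The saddle point and the minima on both sides were optimised at B3LYP-D3(BJ)/def2-SVP, in the gas phase, and every other level here is a single point on those geometries. Unless something else is named, barriers are counted from the separated molecules and given in electronic energy, in the gas phase, at B3LYP-D3(BJ)/def2-SVP.

How far does the barrier stand from that value at each of the other levels, and in which direction? Three other levels are at hand. Two of them share one basis set and carry different functionals, and the third has the functional of the second with the basis set of the geometry's own level. The pair comes first. Going from B3LYP-D3(BJ)/def2-SVP to M06-2X/6-311+G(d,p)//B3LYP-D3(BJ)/def2-SVP, in electronic energy in the gas phase, raises the barrier, counted from the separated molecules, by 2.4 kcal/mol. Its partner on that basis set is next. Going from B3LYP-D3(BJ)/def2-SVP to ωB97X-D/6-311+G(d,p)//B3LYP-D3(BJ)/def2-SVP, in electronic energy in the gas phase, raises the barrier, counted from the separated molecules, by 2.6 kcal/mol. The third level remains. Going from B3LYP-D3(BJ)/def2-SVP to ωB97X-D/def2-SVP//B3LYP-D3(BJ)/def2-SVP, in electronic energy in the gas phase, moves the barrier, counted from the separated molecules, by 0.9 kcal/mol: the two values count as about the same.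

What, then, are the barriers themselves, level by level? On the geometries optimised at B3LYP-D3(BJ)/def2-SVP, the saddle point's and those of the minima on both sides, the barrier in electronic energy above the separated molecules in the gas phase comes to 13.0 kcal/mol at B3LYP-D3(BJ)/def2-SVP, 15.4 kcal/mol at M06-2X/6-311+G(d,p), 15.6 kcal/mol at ωB97X-D/6-311+G(d,p) and 13.9 kcal/mol at ωB97X-D/def2-SVP.

What does the reaction itself come to at each level, in the same order? The calculation gives a -3.1 kcal/mol reaction energy at B3LYP-D3(BJ)/def2-SVP in the gas phase, in electronic energy, between the separate, relaxed molecules of the two sides. Next comes a -7.0 kcal/mol reaction energy at M06-2X/6-311+G(d,p)//B3LYP-D3(BJ)/def2-SVP in the gas phase, in electronic energy, between the separate, relaxed molecules of the two sides. Then stands a -5.3 kcal/mol reaction energy at ωB97X-D/6-311+G(d,p)//B3LYP-D3(BJ)/def2-SVP in the gas phase, in electronic energy, between the separate, relaxed molecules of the two sides. The last entry is a -7.7 kcal/mol reaction energy at ωB97X-D/def2-SVP//B3LYP-D3(BJ)/def2-SVP in the gas phase, in electronic energy, between the separate, relaxed molecules of the two sides.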